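Which bonds have to be made and broken in `Br[C:7]([CH:1]=[C:5]=[O:6])=[O:9].C1C[C:4](=[O:8])C1>>Br[C:7]1=[CH:1][C:5](=[O:6])[O:8][C:4]2(CCC2)[O:9]1`? Two new bonds form. O9-C4 joins the oxygen of the acyl bromide carbonyl to the carbonyl carbon of the cyclobutanone, and C5-O8 joins the ketene carbon that bears O6 to the cyclobutanone oxygen. No bond is lost outright: every atom keeps each neighbour it had at the start.

What does each partner bring to the new ring? The chain O9, C7, C1, C5 of `[O:6]=[C:5]=[CH:1][C:7](=[O:9])Br` gives four atoms, with a bromine on C7, a hydrogen on C1 and the oxygen O6 on C5. The ketone `[O:8]=[C:4]1CCC1` gives two, C4 and O8, and the rest of its four-membered ring stays outside the reaction. Four atoms and two atoms close on each other at both ends of the chain.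

What becomes of the double bonds already there? On the side of the chain, O9-C7 drops to a single bond, C7-C1 rises to a double bond, and C1-C5 drops to a single bond. On the side of the ketone, C4-O8 drops to a single bond.

What stands at the end? The product `[O:6]=[C:5]1[CH:1]=[C:7](Br)[O:9][C:4]2(CCC2)[O:8]1` has a six-membered ring of C7, C1, C5, O8, C4 and O9. Bromine remains on C7, now a carbon of the ring double bond, and C5 is a carbonyl carbon with O8 as its ring neighbour. C4 began with three neighbours and now has four: the oxygens O8 and O9 and two ring carbons of the cyclobutane, which it shares as a spiro centre with the new ring.

How high is the barrier to this step?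

Each number in a solvent rests on single points at the gas-phase geometries, in electronic energy at B3LYP-D3(BJ)/def2-SVP, and is set against the gas phase; the barrier is counted from the complex of the two partners; up to 0.5 kcal/mol counts as about the same. For the step as drawn, the calculation finds a barrier of 7.2 kcal/mol in the gas phase. Acetonitrile lowers the barrier by 1.1 kcal/mol in the conductor-like model and lowers it by 1.7 kcal/mol in SMD. Toluene lowers the barrier by 0.6 kcal/mol in the conductor-like model and lowers it by 0.9 kcal/mol in SMD. Between the two solvents in the conductor-like model the barrier differs by 0.5 kcal/mol, which counts as about the same.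

By charge is meant the IAO charge. The labelled atoms as drawn are the ketene carbons C5 and C1, the ketene oxygen O6, the acyl carbon C7 with its oxygen O9, and the ketone carbon C4 with its oxygen O8: at them O9-C4 and C5-O8 form, O9-C7, C1-C5 and C4-O8 drop to single bonds, and C7-C1 rises to a double bond. At the transition state the labelled atoms bear about as much charge, signs aside, as at the reactant end of the path. In every 100 steps computed alike whose labelled atoms bear about as much charge, signs aside, at the transition state, acetonitrile in the conductor-like model lowers the barrier in 48, raises it in 17 and leaves it about the same in 35: this step belongs to the 48 with the lower barrier; in SMD acetonitrile lowers this step's barrier.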